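The cyanomethyl member is drawn as `N#CC[C@:9]1(c2ccccc2)[CH2:3][C:2](=O)[O:7]1>>N#CC[C:9](c1ccccc1)=[CH2:3].O=[C:2]=[O:7]`, and the 4-bromophenyl member as `O=[C:2]1[CH2:3][C@@:9](c2ccccc2)(c2ccc(Br)cc2)[O:7]1>>O=[C:2]=[O:7].Brc1ccc([C:9](c2ccccc2)=[CH2:3])cc1`.

The pair shown is made of two reactions of a single class: each time, from left to right as drawn, a loss of carbon dioxide from a beta-lactone ([2+2] cycloreversion to an alkene).

In both reactions the left-hand side is a single molecule with a four-membered ring made of C2, C3, C9 and O7, in which C2 carries a carbonyl oxygen outside the ring, C3 is a methylene carbon and C9 carries a phenyl ring. The right-hand side of each reaction holds two separate molecules: carbon dioxide, built from C2, O7 and the carbonyl oxygen, and an alkene that contains C3 and C9 with the groups on C9. Two bonds of the ring are gone on the right-hand side: C3-C2 and C9-O7. Of the two other ring bonds, C3-C9 rises to a double bond and O7-C2 rises to a double bond, which gives C2 two double bonds to oxygen. The one group that is changed stands on C9, an atom whose bonds change. In the cyanomethyl member it is a methylene carbon bonded to C9 and bearing a cyano group. In the 4-bromophenyl member it is a benzene ring bonded to C9 through one ring carbon, with bromine on the ring carbon opposite. On the right-hand side this group stands on the alkene carbon C9, beside the phenyl ring.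

For both members the reaction energy is taken between the separate, relaxed molecules of the two sides, right-hand side less left-hand side; at neither level is a structure relaxed again: reactants and products stand as optimised at B3LYP-D3(BJ)/def2-SVP; the reaction energies compared are electronic ones, for the gas phase; which member has the lower, that is the more negative, reaction energy is said only for differences above 1.0 kcal/mol.

The cyanomethyl member's reaction energy at B3LYP/def2-SVP amounts to -13.5 kcal/mol, the 4-bromophenyl member's to -16.5 kcal/mol: the 4-bromophenyl member is lower in reaction energy by 3.0 kcal/mol.

At B3LYP-D3(BJ)/def2-SVP the reaction energy of the cyanomethyl member is -8.8 kcal/mol and that of the 4-bromophenyl member -12.1 kcal/mol; the 4-bromophenyl member's reaction energy is the lower of the two, by 3.3 kcal/mol.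

On paper, the 4-bromophenyl member's reaction forwards and the cyanomethyl member's backwards add up to an exchange, whose energy is the 4-bromophenyl member's reaction energy less the cyanomethyl member's.

On going from B3LYP/def2-SVP to B3LYP-D3(BJ)/def2-SVP the reaction energy of the cyanomethyl member shifts by +4.7 kcal/mol, the one of the 4-bromophenyl member by +4.4 kcal/mol; that takes the difference from -3.0 kcal/mol to -3.3 kcal/mol: a change of 0.3 kcal/mol.

For this class the count runs over 196 pairs, which draw on 106 reactions: this change of level shifts a reaction energy by 4.1 kcal/mol and the difference within a pair by 0.2 kcal/mol, median sizes; in eight pairs out of ten the difference changes by at most 0.6 kcal/mol; for the 140 pairs that can be ranked at B3LYP/def2-SVP, the ranking at B3LYP-D3(BJ)/def2-SVP is the same in 138, reversed in none and too close to call in 2; the pairs counted for the class include this pair.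

In the case of one more pair from this class, no correction is applied: the difference at B3LYP/def2-SVP is taken over at B3LYP-D3(BJ)/def2-SVP, and eight times out of ten that misses by 0.6 kcal/mol or less; the lower member stays the lower in 138 of 140 pairs that can be ranked; for a single reaction energy the median shift is 4.1 kcal/mol: at least twice a difference's 0.2 kcal/mol; what is measured is the change of level, not the error of either level.

Carried over unchanged, this pair's difference would be off by 0.3 kcal/mol, within the 0.6 kcal/mol allowed; the 4-bromophenyl member stays the lower member, at B3LYP/def2-SVP and at B3LYP-D3(BJ)/def2-SVP.

How often such an estimate holds was counted on some computed cases of the class; for further cases it may hold less often.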